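`COC(=O)c1ccc([C@@:5]2(C)[CH2:8][C:1](=O)[O:7]2)cc1`

What becomes of the bonds C8-C5 and O7-C1 in `COC(=O)c1ccc([C@@:5]2(C)[CH2:8][C:1](=O)[O:7]2)cc1>>COC(=O)c1ccc([C:5](C)=[O:7])cc1.O=[C:1]=[CH2:8]`, and how high is the barrier of this step in the calculation?

The step drawn here, read from left to right, is a [2+2] cycloreversion of a beta-lactone to a ketene and a carbonyl compound.

C8-C5 and O7-C1 break, and no pair of atoms that stands apart in the reactant becomes bonded. C8-C1 rises to a double bond, and C5-O7 rises to a double bond. All four bonds belong to one ring: the reactant `COC(=O)c1ccc([C@@:5]2(C)[CH2:8][C:1](=O)[O:7]2)cc1` holds a four-membered ring of C5, C8, C1 and O7, and the four bonds named are its four sides. One molecule enters the step and two leave it.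

C1 is the carbonyl carbon of the lactone: it carries an oxygen outside the ring by a double bond and is bonded to C8 and O7 inside the ring. C8 is a methylene carbon with two hydrogens, between C5 and C1. O7 is the ring oxygen, between C1 and C5. C5 is a quaternary carbon and a stereocentre as drawn: beyond C8 and O7 it bears a methyl group and a benzene ring. That benzene ring carries a methyl ester group at the position opposite C5, in the reactant and in the ketone alike.

In the ketone `COC(=O)c1ccc([C:5](C)=[O:7])cc1`, C5 now bears a double bond to O7 beside its methyl group and its benzene ring, and the stereocentre is gone. In the ketene `[CH2:8]=[C:1]=O`, C1 now bears double bonds to its oxygen and to C8, and C8 keeps its two hydrogens.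

Both barriers are electronic energies in the gas phase, counted from the reactant at its lowest located minimum, on geometries from B3LYP-D3(BJ)/def2-SVP. Between B3LYP-D3(BJ)/def2-SVP and B3LYP-D3(BJ)/def2-TZVP this step's barrier moves by -2.4 kcal/mol: from 47.6 kcal/mol to 45.2 kcal/mol. For that change the class's median is -2.8 kcal/mol over 164 steps computed alike; eight of ten lie between -3.6 kcal/mol and -2.3 kcal/mol; this step lies inside that span. For a next step of this class computed alike: add the class's median to the barrier at B3LYP-D3(BJ)/def2-SVP and allow for 0.8 kcal/mol: in eight of ten or more of these steps the sum lay that near the barrier at B3LYP-D3(BJ)/def2-TZVP. For this step too the sum came within the allowance: 44.8 kcal/mol, 0.4 kcal/mol from its barrier at B3LYP-D3(BJ)/def2-TZVP; taken as it is, the barrier at B3LYP-D3(BJ)/def2-SVP misses that at B3LYP-D3(BJ)/def2-TZVP by 2.4 kcal/mol; this step is one of the 164 steps counted. This step's barrier is better taken from ωB97M-V/def2-TZVP, which on the same geometries gives 54.7 kcal/mol.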